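An acetyl group on one nitrogen, a methyl group on the other and a methoxymethyl group on one alkyne carbon are the groups at the reacting atoms in `CC(=O)[N-:5][N+:6](C)=[CH2:7].COC[C:3]#[CH:2]>>COC[C:3]1=[CH:2][N:5](C(C)=O)[N:6](C)[CH2:7]1`. The step drawn here, read from left to right, is a 1,3-dipolar cycloaddition of an azomethine imine to an alkyne. The azomethine imine `[CH2:7]=[N+:6](C)[N-:5]C(C)=O` brings three reacting atoms in a chain: N5, N6 and C7. N5 carries the formal negative charge and the acetyl group, attached through its carbonyl carbon. N6 carries the formal positive charge and the methyl group, and it is doubly bonded to C7. C7 is an unsubstituted methylene end with two hydrogen atoms. The alkyne `[CH:2]#[C:3]COC` brings two reacting atoms. C2 is the terminal carbon and bears one hydrogen atom. C3 is the internal carbon and bears the methoxymethyl group, attached through its methylene carbon, with the ether oxygen one atom away from C3. Both alkyne carbons are drawn without formal charge.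

Two bonds form between the molecules. C7-C3 is a new bond from the methylene end of the azomethine imine to the substituted alkyne carbon. N5-C2 is a new bond from the acetyl-bearing nitrogen to the terminal alkyne carbon. Within the azomethine imine, C7-N6 drops to a single bond. Within the alkyne, C3-C2 drops to a double bond. The bond between the two nitrogen atoms is drawn as a single bond on both sides of the arrow. The product `COCC1=CN(C(C)=O)N(C)C1` holds a new five-membered ring of three carbon atoms and two nitrogen atoms, drawn with both formal charges gone. Counted from the separated molecules; in this class two molecules meet at the saddle point; all at B3LYP-D3(BJ)/def2-SVP in the gas phase, the geometries and harmonic frequencies too. Vibrations keep half a quantum each even at absolute zero: the zero-point energy; its change on the way to the saddle point goes into the barrier. A correction of +1.0 kcal/mol leads from 5.5 kcal/mol in electronic energy to 6.5 kcal/mol with zero-point energy. In the 54 reactions counted for this class the median correction is +1.0 kcal/mol, four in five from +0.7 kcal/mol to +1.2 kcal/mol. For a further reaction of the class: its electronic barrier plus 1.0 kcal/mol, margin 0.3 kcal/mol: enough in at least four of five counted reactions. Here: 5.5 kcal/mol plus 1.0 kcal/mol makes 6.5 kcal/mol, against 6.5 kcal/mol computed: 0.0 kcal/mol apart, inside the margin.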